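Faced with `[CH3:6][OH:8].C/[N:1]=[CH:2]/c1cccc(C#N)c1>>[CH2:6]=[O:8].C[NH:1][CH2:2]c1cccc(C#N)c1`, the forecaster pictured both hydrogens moving across in one concerted motion. The step drawn here, read from left to right, is an uncatalysed transfer of two hydrogens from an alcohol to an imine. Partner A is `[CH3:6][OH:8]`, which bears H8, C6, O8 and H6, and partner B is `C/[N:1]=[CH:2]/c1cccc(C#N)c1`, which bears N1 and C2.

In partner A, C6 carries H6 and O8, and O8 carries H8. In partner B, N1 is double-bonded to C2 and carries a methyl group, while C2 carries an aryl ring with a cyano group in the meta position. Two bonds form, H6-C2 and H8-N1, and two break, H6-C6 and O8-H8. As drawn, C6-O8 rises to a double bond and C2-N1 drops to a single bond. H6 thus passes from carbon to carbon, and H8 passes from oxygen to nitrogen.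

The forecaster reasoned that the cyano group would make C2 somewhat more open to the incoming H6, and that the methyl group would make N1 a slightly better proton acceptor. Against this the forecaster judged that partner A would be a poor hydride donor because its carbon-hydrogen bond would be strong and the carbonyl product rather unstable. The forecaster argued that the absence of any metal or acid should weigh on the barrier above the complex.

Hydride transfer was expected to be the hard part of the step. The forecaster inferred that the proton transfer should be fairly advanced at the transition state and that the hydride should be about midway. It reasoned that the forming H8-N1 bond should lie between a full bond and a weak contact. The forming H6-C2 bond was expected to be the longer of the two, since H6 should still be shared between C6 and C2. With both transfers partly done and neither complete, the transition state should sit near the middle of the path.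

Now to the computed structure. The calculation connects the two ends through a saddle point with a single imaginary frequency of 926i cm-1, and the path runs in one stage. For the new bond to carbon, the optimised structure has H6-C2 at 1.53 Å at the transition state. The forecast of 1.45 Å for H6-C2 was 0.08 Å too short, which counts as a hit. The bond to nitrogen appears in the same structure as H8-N1 at 1.10 Å. On this distance, the forecast of 1.25 Å for H8-N1 was 0.15 Å too long. The two bonds that break begin with H6-C6 at 1.11 Å at the reactant end of the path and O8-H8 at 0.98 Å. The same pair then stands at H6-C6 at 1.29 Å at the transition state and O8-H8 at 1.46 Å.

By bond order is meant the Wiberg bond order in the IAO basis, by charge the IAO charge, at B3LYP-D3(BJ)/def2-SVP. The two bonds that form carry a bond order of 0.34 for H6-C2 at the transition state and a bond order of 0.67 for H8-N1. The two that break carry a bond order of 0.57 for H6-C6 and a bond order of 0.22 for O8-H8. Between the heavy atoms, the calculation has a bond order of 1.35 for C6-O8 and a bond order of 1.36 for C2-N1. Put as progress, H6-C2 has made 36% of its change in bond order, and H8-N1 has made 73% of its change in bond order. For the bonds that break, H6-C6 has made 40% of its change in bond order, and O8-H8 has made 74% of its change in bond order. On average the four forming and breaking bonds stand at 56% of their change in bond order. As to the look of the saddle point, the blind forecast that the transition state would be central holds: this is a central transition state. Along the path H8-N1 changes before H6-C2, and along the path O8-H8 changes before H6-C6. Of the stretching of the four forming and breaking bonds in the imaginary mode, H6-C2 makes up 39%, and of the stretching of the four forming and breaking bonds in the imaginary mode, H8-N1 makes up 7%.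

The energies remain. Unless something else is named, an energy here is an electronic energy at ωB97M-V/def2-TZVP on geometries from B3LYP-D3(BJ)/def2-SVP in the gas phase, and a barrier is counted from the complex of the two partners. On the orbitals of the two molecules, the gap from the HOMO of partner B to the LUMO of partner A at B3LYP-D3(BJ)/def2-SVP, 8.6 eV, is larger than the gap from the HOMO of partner A to the LUMO of partner B at B3LYP-D3(BJ)/def2-SVP, 5.3 eV. Bringing the partners to their geometries at the saddle point has its price, and the electronic distortion energy of partner B at B3LYP-D3(BJ)/def2-SVP in the gas phase, 11.3 kcal/mol, is smaller than that of partner A, 76.0 kcal/mol. Against that cost stands an electronic interaction energy of -65.8 kcal/mol between the two distorted partners at the transition state at B3LYP-D3(BJ)/def2-SVP in the gas phase. The 76.0 kcal/mol of electronic energy to distort partner A, the 11.3 kcal/mol of electronic energy to distort partner B and the electronic interaction energy of -65.8 kcal/mol between them add up to the barrier of 21.5 kcal/mol in electronic energy above the separated molecules at B3LYP-D3(BJ)/def2-SVP in the gas phase. The step as a whole carries a reaction energy in electronic energy between the minima at the two ends of the path at ωB97M-V/def2-TZVP//B3LYP-D3(BJ)/def2-SVP in the gas phase that comes to 4.8 kcal/mol. The climb from the complex comes out as a 40.0 kcal/mol barrier in electronic energy above the complex of the two partners at ωB97M-V/def2-TZVP//B3LYP-D3(BJ)/def2-SVP in the gas phase. The blind forecast of 35.0 kcal/mol for the barrier in electronic energy above the complex of the two partners at ωB97M-V/def2-TZVP//B3LYP-D3(BJ)/def2-SVP in the gas phase was 5.0 kcal/mol too low.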